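On seeing `N[CH:9](O)[O:4][CH:6]=[O:8]`, the forecaster thought of a fragmentation in which dihydrogen leaves through a cyclic arrangement of the reacting atoms. The drawn structures set the task. C9 carries an amino group, a hydroxyl group, the hydrogen H9 and the oxygen O4. O4 is joined to the formyl carbon C6, which bears H6 and the carbonyl oxygen O8. The products are `[C-:6]#[O+:8]`, `N[C:9](=[O:4])O` and `[H][H]`. On the way there H9-H6 forms, while C6-H6, C9-H9 and C6-O4 each break.

The forecaster reasoned that a loss of dihydrogen from a formyl carbon would be costly in itself, since a strong bond from carbon to hydrogen should have to stretch before the two hydrogens come close enough to bind. It reasoned that the cleavage at the ester oxygen would add to this cost. The forecaster argued that the nitrogen and oxygen lone pairs at C9 should stabilise the carbonyl group developing there, and that O4 would leave as part of a good leaving group. The forecaster judged that carbon monoxide would be a comfortable sink for C6. From these opposing arguments it expected a barrier that would still be high. For the geometry, the forecaster pictured the bond between C6 and O4 as substantially broken at the saddle point. The two hydrogens were expected to stand at the distance of a stretched dihydrogen. The forecaster assumed that a hydrogen transfer with a large input of energy should place its transition state midway along the path, and it guessed a central one.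

The optimised structures supply the lengths. The molecule starts with C6-O4 at 1.34 Å at the reactant end of the path, and the saddle point has C6-O4 at 1.74 Å at the transition state. On this carbon-oxygen distance, the forecast of 1.95 Å for C6-O4 is 0.21 Å longer than the calculated value. The new bond between the hydrogens is the next item: the saddle point shows H9-H6 at 0.97 Å, and the free molecule has H9-H6 at 0.76 Å at the product end of the path. The blind forecast of 1.05 Å for H9-H6 at the transition state is 0.08 Å longer than the calculated value and counts as a hit. The two bonds from carbon to hydrogen begin alike, with C6-H6 at 1.12 Å at the reactant end of the path and C9-H9 at 1.12 Å. In the stretched ring, C9-H9 at the transition state, 1.56 Å, is longer than C6-H6, 1.44 Å.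

How far each bond has changed is a matter of bond orders; the charges are IAO charges and the bond orders are of Wiberg's kind, in the IAO basis, at B3LYP-D3(BJ)/def2-SVP. By this count, H9-H6 has made 45% of its change in bond order at the transition state, and C9-H9 has made 60% of its change in bond order. At the formyl carbon, C6-H6 and C6-O4 are about equally far along at the transition state. For the set as a whole, on average the four forming and breaking bonds stand at 52% of their change in bond order at the transition state, and the calculation assigns a synchronicity of 0.95 at the transition state. As to the course of the reaction, the path has a single stage, and along the path C6-O4 and H9-H6 change together. Regarding the place of the saddle point, the blind forecast that the transition state would be central holds: the transition state is central.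

The charges on the two hydrogens can be followed as well. The hydrogen on C9 goes from H9 with a charge of 0.07 e at the reactant end of the path to H9 with a charge of -0.11 e at the transition state. Its partner on the formyl carbon goes from H6 with a charge of 0.07 e at the reactant end of the path to H6 with a charge of 0.11 e at the transition state.

The energies remain; energies are given in electronic energy at ωB97M-V/def2-TZVP//B3LYP-D3(BJ)/def2-SVP in the gas phase, unless something else is named, and a barrier is counted from the minimum at the reactant end of the path. The fragmentation comes with a -3.1 kcal/mol reaction energy in electronic energy between the minima at the two ends of the path at ωB97M-V/def2-TZVP//B3LYP-D3(BJ)/def2-SVP in the gas phase. The climb to the saddle point is a barrier of 60.7 kcal/mol in electronic energy above the minimum at the reactant end of the path at ωB97M-V/def2-TZVP//B3LYP-D3(BJ)/def2-SVP in the gas phase. The blind forecast of 62.0 kcal/mol for the barrier in electronic energy above the minimum at the reactant end of the path at ωB97M-V/def2-TZVP//B3LYP-D3(BJ)/def2-SVP in the gas phase lies 1.3 kcal/mol over the calculated value and counts as a hit.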